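Start with the drawing: `C1CN(c2cc(ccc2)OC)CCN1[C@@H]1[CH2:5]COC1=O.c1cc2c(cc1)C([N:8](C2=O)[O:9])=O>>N1([C@@H]2[CH:5]COC2=O)CCN(CC1)c1cc(ccc1)OC.[OH:9][N:8]1C(=O)c2ccccc2C1=O`. The substrate is a five-membered lactone with a piperazine on the ring carbon next to the carbonyl, and the other piperazine nitrogen carries a methoxyphenyl group. C5 is the ring methylene beside that carbon, and its other neighbour is the methylene on the ring oxygen. The phthalimide oxyl has its radical on O9, which is bonded to N8. On the right, C5 carries the radical and O9 carries the former H5. C5-H5 breaks and H5-O9 forms. The drawing shows a hydrogen atom transfer to the phthalimide N-oxyl radical.

The forecaster had the drawings, the bonds that change, the method and what was asked, but no number. The forecaster reasoned that C5 would become a plain secondary alkyl radical with no lone pair or pi system to spread the spin. The forecaster argued that the ester group and the nearby electronegative substituents should slightly deactivate H5 toward an electrophilic oxyl radical. It judged the new oxygen-hydrogen bond to be weaker than the carbon-hydrogen bond that is lost. It concluded that the step would be uphill and that the barrier would exceed that cost. The forecaster thought that contacts between the partners would raise the apparent barrier further. The forecaster reasoned that an uphill step should have a late transition state with H5 nearer to O9 than to C5. It expected C5-H5 to be stretched beyond its normal length and H5-O9 to be longer than a finished hydroxyl bond.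

Now the energy: the zero is the complex of both partners, in gas-phase electronic energy. The coordinates and energies stem from the neural network potential OrbMol v2. The potential approximates ωB97M-V/def2-TZVPD. A small network trained on like steps at the potential's target DFT level corrected each electronic energy. For the hydrogen transfer itself the calculation yields a barrier of 33.8 kcal/mol, and the blind guess of 19.0 kcal/mol for the barrier turned out 14.8 kcal/mol too low. The step also carries a 10.9 kcal/mol reaction energy from one end of the path to the other, where the products lie together as one complex. A single conformer and arrangement of the partners was followed, and a lower one may exist.

Geometry comes next. The neighbouring N8-O9 bond shows N8-O9 of length 1.25 Å at the path's reactant end, an N8-O9 distance of 1.33 Å at the transition state and an N8-O9 distance of 1.36 Å at the product end. For the hydrogen's bond to carbon, the optimised structures have C5-H5 at 1.09 Å at the start of the path and a C5-H5 distance of 1.37 Å at the transition state. The forecast of 1.34 Å for C5-H5 ended up 0.03 Å too short. On the oxygen side come an H5-O9 distance of 1.01 Å at the path's product end and an H5-O9 distance of 1.15 Å at the saddle. The forecast of 1.18 Å for H5-O9 came out 0.03 Å too long. Zero-point energy is not part of the electronic energies, while a hydrogen moves in this step. Not drawn is a hydrogen bond at the end, from the former H5 to a nitrogen (two bonds from C5).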